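`O=[S@:6]1[CH2:9][CH:7]=[CH:5][C@@H:4](c2ccc(Br)cc2)[O:8]1>>O=[S:6]=[O:8].Brc1ccc(/[CH:4]=[CH:5]/[CH:7]=[CH2:9])cc1`

`O=[N+]([O-])c1cccc([C@H:4]2[CH:5]=[CH:7][CH2:9][S@@:6](=O)[O:8]2)c1>>O=[N+]([O-])c1cccc(/[CH:4]=[CH:5]/[CH:7]=[CH2:9])c1.O=[S:6]=[O:8]`

As drawn, from left to right, either reaction is a retro-hetero-Diels-Alder loss of sulfur dioxide from a sultine to a diene.

Handedness aside, the one thing that differs between these two structures is the aryl group on C4: the 4-bromophenyl member carries a phenyl ring with a bromine para to the point where C4 is attached, and the 3-nitrophenyl member carries a phenyl ring with a nitro group meta to that point. The two sultine rings are drawn as mirror images, but the hand is arbitrary, as either enantiomer of a given member reacts with the same barrier. Each molecule is a sultine, a six-membered ring that runs S6, C9, C7, C5, C4, O8 and back to S6. S6 carries one further oxygen outside the ring, C9 is a methylene, and C5 and C7 share the ring's carbon-carbon double bond. C4 is bound to O8, C5, the aryl group and one hydrogen.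

In both reactions C9-S6 breaks and C4-O8 breaks, and no bond forms between atoms that were apart. In the same step C7-C5 drops to a single bond, C9-C7 rises to a double bond, C5-C4 rises to a double bond and O8-S6 rises to a double bond. The aryl group sits directly on C4, an atom that loses a bond, and it stays there. The bromine and the nitro group stand further off, on the aryl ring, and the drawing changes no bond of theirs. One product of each reaction is sulfur dioxide, built from S6, O8 and the oxygen already on S6. The other is a diene with the chain C4, C5, C7, C9, the aryl group on C4 and a methylene end at C9.

A barrier means, for both members, the height above the reactant at its lowest located minimum; one set of geometries, from the gas phase, serves both media; which barrier is the lower is said only for gaps over 1.0 kcal/mol; electronic energy and the level B3LYP-D3(BJ)/def2-SVP hold for every barrier here.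

In the gas phase, the 4-bromophenyl member has a barrier of 16.4 kcal/mol and the 3-nitrophenyl member one of 17.2 kcal/mol: the two lie 0.8 kcal/mol apart, too close to call.

In a conductor-like polarizable continuum model of acetonitrile one finds a barrier of 15.3 kcal/mol for the 4-bromophenyl member and of 16.5 kcal/mol for the 3-nitrophenyl member, a gap of 1.2 kcal/mol with the 4-bromophenyl member as the lower.

Set against the gas phase, the conductor-like model of acetonitrile moves the 4-bromophenyl member's barrier by -1.1 kcal/mol and the 3-nitrophenyl member's by -0.7 kcal/mol: the gap (the 3-nitrophenyl member's barrier less the 4-bromophenyl member's) goes from +0.8 kcal/mol to +1.2 kcal/mol and so moves by 0.4 kcal/mol.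

Taking the counted pairs of the class together, 240 pairs of 221 reactions, the median size of a barrier's move is 0.5 kcal/mol, that of a gap's move 0.3 kcal/mol; 0.7 kcal/mol or less holds for eight of ten gaps; where the gap is called in the gas phase, in 117 pairs, the order holds in the conductor-like model of acetonitrile in 109, turns in none and is too close to call in 8; this pair is one of those counted.

Where a further pair of the class comes in, take the gap in the gas phase as the estimate of the gap in the conductor-like model of acetonitrile, usually to within 0.7 kcal/mol; a barrier by itself moves by 0.5 kcal/mol in the median, more than a gap (0.3 kcal/mol) but less than twice as far; these numbers are on the change of medium alone, not on how true the continuum model is.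

This pair's own move of the gap, 0.4 kcal/mol, lies within the 0.7 kcal/mol of eight in ten; in the gas phase the two are too close to call; in the conductor-like model of acetonitrile the 4-bromophenyl member has the lower barrier.

How often such an estimate holds was counted on some computed cases of the class; for further cases it may hold less often.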